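Notes to self on the selenoxide elimination of `C[Se@:6](=[O:2])[CH2:5][CH:4]1CCCC1`. The bonds that change sit in a ring of five reacting atoms: H4, O2, Se6, C5 and C4. With labels the reactant is `C[Se@:6](=[O:2])[CH2:5][CH:4]1CCCC1`. O2 is bonded to Se6, Se6 to C5, C5 to C4, and C4 carries H4. The only link missing from the ring is the one between H4 and O2.

Reading the products off the drawing: `C[Se:6][OH:2]` and `C1CC[C:4](=[CH2:5])C1`. So H4-O2 forms, H4-C4 breaks and C5-Se6 breaks. C4-C5 rises to a double bond, and Se6-O2 drops to a single bond. C4 is also a member of the cyclopentane ring, which stays intact, and the new double bond ends up outside that ring. The methyl group on Se6 takes no part.

Questions to carry along the path. Does H4 leave C4 and arrive at O2 in the same motion? Where on the path does the transition state lie? How high is the barrier?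

Conventions, so that I do not mix things up when I come back to this: bond orders are Wiberg bond orders in the IAO basis. Also, the level is B3LYP-D3(BJ)/def2-SVP in the gas phase and the energies are given in electronic energy, unless something else is named; a barrier is counted from the minimum at the reactant end of the path.

Start at the reactant end and look at where H4 stands relative to O2, and at what the bonds from C4 and from Se6 look like there. In the calculation, at 3% of the stretch of the path in which the bonds change the electronic energy at B3LYP-D3(BJ)/def2-SVP in the gas phase is 4.5 kcal/mol above the minimum at the reactant end of the path, with H4-O2 at 1.91 Å (bond order 0.07), H4-C4 at 1.11 Å (0.86), C5-Se6 at 2.06 Å (0.81).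

Next thing to look at is the top of the path. On its location, the transition state comes at 60% of the stretch of the path in which the bonds change. Judging its character by the bonds, judged by how far the bond changes have come, the transition state is central. The two bonds to H4 are the ones to compare at this spot, and at the transition state, H4-C4 and H4-O2 are about equally far along.

Now the product side of the summit. What to check here is which atom holds H4, and what remains between C5 and Se6. The computed path shows that at 75% of the stretch of the path in which the bonds change the electronic energy at B3LYP-D3(BJ)/def2-SVP in the gas phase is 9.5 kcal/mol above the minimum at the reactant end of the path, with H4-O2 at 1.01 Å (bond order 0.74), H4-C4 at 1.70 Å (0.13), C5-Se6 at 2.55 Å (0.21).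

For the hydrogen transfer question, the whole path is what counts, and the finding is that along the path H4-C4 and H4-O2 change together. As to overall shape, the path runs in one stage.

Last question, the height. The path's own summit gives a barrier in electronic energy above the minimum at the reactant end of the path at B3LYP-D3(BJ)/def2-SVP in the gas phase that comes to 18.8 kcal/mol. A single-point energy on the same geometries yields a barrier in electronic energy above the minimum at the reactant end of the path at ωB97M-V/def2-TZVP//B3LYP-D3(BJ)/def2-SVP in the gas phase that comes to 26.6 kcal/mol.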